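Here is the step as drawn: `c1c(ccc(c1)C(=O)N(c1[c:3]c(ns1)-c1ccccc1)C[CH:7]=[CH2:9])Nc1ccncn1>>c1ncnc(c1)Nc1ccc(C(N2c3snc(-c4ccccc4)[c:3]3[C@@H:7]([CH2:9])C2)=O)cc1`. C3 is a carbon of the isothiazole ring, and it carries the unpaired electron. One ring neighbour of C3 bears a phenyl group. The other ring neighbour is bonded to the ring sulfur and to the amide nitrogen. That nitrogen carries two groups: a benzoyl group with a pyrimidinylamino group on its benzene ring, and an allyl group. In the allyl group, C7 is the inner alkene carbon, with one hydrogen, and C9 is the terminal alkene carbon, with two hydrogens.

The drawing shows an attack of an aryl radical on an allyl group that closes a five-membered ring.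

Reading the two sides, C7-C3 forms and C9-C7 becomes single. In the product, C9 is a methylene group with the unpaired electron, and C7 is a ring carbon bearing it. No bond breaks outright in the drawing.

This leaves three open questions. How far apart are C3 and C7 at the saddle point, and how much has the alkene bond stretched there? How large is the barrier? Where does the energy of the product lie?

The transition state has C7-C3 of length 2.24 Å at the saddle and a C9-C7 distance of 1.35 Å at the saddle. For comparison, the reactant shows C9-C7 at 1.32 Å at the path's reactant end. The product has C7-C3 of length 1.51 Å at the product end and a C9-C7 distance of 1.49 Å at the path's end.

Now for the energies: the scale is gas-phase free energy (low modes treated after Grimme, 298 K, 1 atm), from the starting minimum. A neural network potential named OrbMol v2 produced the coordinates and energies. This ring closure has a 4.3 kcal/mol barrier. The calculation places the product at a reaction energy of -29.0 kcal/mol, from start to end of the path. One starting conformer stands behind the barrier. The potential was built to copy ωB97M-V with def2-TZVPD.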